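The bonds to be made and broken are read from the labels of `C[C:8]([CH3:9])=[C:6](C)[N-:10][N+:3]#[C:7]CC#N>>C[C:8](=[CH2:9])/[C:6](C)=[N:10]\[N:3]=[CH:7]\CC#N`: H9-C7 forms and H9-C9 breaks. The step drawn here, read from left to right, is a [1,6] shift of hydrogen from a methyl group, cis to the dipole on the far carbon of the vinyl group, to the nitrile carbon of an N-vinyl nitrile imine, giving an azine. This shift is one of two rival steps of this nitrile imine, and this calculation does not show it to beat the other, ring closure to a 4H-pyrazole.

What is the molecule on the left? `C[C:8]([CH3:9])=[C:6](C)[N-:10][N+:3]#[C:7]CC#N` is a nitrile imine, neutral overall, with formal charges of opposite sign on two neighbouring atoms: minus on N10 and plus on N3. C7 carries a cyanomethyl group and no hydrogen. C9 is a methyl carbon with three hydrogens, H9 among them.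

What stands on the right? `[CH2:9]=[C:8](C)/[C:6](C)=[N:10]\[N:3]=[CH:7]\CC#N` is the azine, with no formal charge on any atom. Each side holds one molecule, and the two are isomers. C9 is a methylene end with two hydrogens, and C7 bears the former H9.

How far apart are the two reacting atoms in the drawing? The chain from C9 to C7 runs through C8, C6, N10 and N3, six heavy atoms, and H9 stands on one end of it on the left and on the other end on the right.

Which other bonds differ as drawn? C9-C8 rises to a double bond, and C6-N10 rises to a double bond. C8-C6 drops to a single bond. The triple bond at C7 is drawn as a double bond on the right.

In this class one molecule becomes another; everything here is at B3LYP-D3(BJ)/def2-SVP in the gas phase, the geometries and harmonic frequencies too; the two reaction energies told here are taken between the reactant and the product, each at its lowest located minimum, as the product side's energy less the reactant side's; for the free energies every species is an ideal gas at 1 atm and 298.15 K; the entropy term is minus the temperature times the change of entropy, product side less reactant side, a plus sign for entropy lost. This step's reaction energy: -20.8 kcal/mol in electronic energy, -20.5 kcal/mol in free energy; the correction is +0.3 kcal/mol. The entropy term alone comes to +0.4 kcal/mol: as many molecules leave as entered, and what changes is mostly vibration; the rest of the correction, -0.1 kcal/mol, is zero-point energy and thermal enthalpy. Leaving the class aside and counting all 17,607 computed steps in which one molecule becomes another, none larger than 26 non-hydrogen atoms, +0.1 kcal/mol is the median correction, and from -1.6 kcal/mol to +3.1 kcal/mol lie four in five; where no class is known, the rule by the count of molecules adds nothing to the electronic reaction energy; keep a margin of 3.0 kcal/mol. Within the class, over 99 counted steps, the correction has its median at +1.4 kcal/mol; +0.6 kcal/mol to +2.5 kcal/mol holds four of five; this step's own correction lies under that range. For a further step of the class: add 1.4 kcal/mol to its electronic reaction energy to obtain the one in free energy; margin 1.1 kcal/mol, which is that range's greatest distance from the median and holds at least four in five of the counted corrections; both margins are on the correction between the two kinds of energy, neither on the level's own error; the class's margin, 1.1 kcal/mol, is more than half of its median correction's 1.4 kcal/mol: the class's rule tells the sign of the correction rather than its size. Here the rule by the count of molecules leaves -20.8 kcal/mol as it stands, and the calculation gives -20.5 kcal/mol: a gap of 0.3 kcal/mol, inside that rule's margin of 3.0 kcal/mol. With the class known, -20.8 kcal/mol plus 1.4 kcal/mol comes to -19.4 kcal/mol, which leaves 1.1 kcal/mol to the computed -20.5 kcal/mol, inside the class's margin of 1.1 kcal/mol; here the rule by the count of molecules comes nearer; a step beyond the end of the class's range that lies nearer the median can still lie inside the class's margin, which is that range's longer side. This step's electronic reaction energy is better taken from ωB97M-V/def2-TZVP, which on the same geometries gives -28.8 kcal/mol.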